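`CC(C)(c1cccc(Cl)c1)[C:7]#[CH:9].Cl[B:8](Cl)[Cl:2]`

Two bonds have to be made, C7-B8 and C9-Cl2, and one has to be broken, B8-Cl2, in this reaction: `CC(C)(c1cccc(Cl)c1)[C:7]#[CH:9].Cl[B:8](Cl)[Cl:2]>>CC(C)(c1cccc(Cl)c1)/[C:7](=[CH:9]/[Cl:2])[B:8](Cl)Cl`. The step drawn here, read from left to right, is a haloboration of an alkyne, boron and the halogen adding to one side over four centres. On the left stand two molecules. One is a terminal alkyne, `[CH:9]#[C:7]C(C)(C)c1cccc(Cl)c1`, with its triple bond between C7 and C9. The other is boron trichloride, `Cl[B:8](Cl)[Cl:2]`, and Cl2 is the one of its three chlorines that changes partner. On the right stands a single molecule, an alkenyl dichloroborane, `CC(C)(/[C:7](=[CH:9]/[Cl:2])[B:8](Cl)Cl)c1cccc(Cl)c1`. The boron atom B8 is now bonded to C7 through the new C7-B8 bond. Cl2 has lost its bond to B8 and is bonded to C9 through the new C9-Cl2 bond. C7-C9, a triple bond on the left, is drawn as a double bond on the right. Each of the two alkyne carbons carries something of its own. C7 is the internal carbon and bears a quaternary carbon with two methyl groups and an aryl ring, and that ring has a chlorine meta to the side chain. C9 is the terminal carbon and bears one hydrogen. The drawn double bond places Cl2 trans to the quaternary carbon on C7 and cis to B8. Throughout this class two molecules become one; each reaction energy is the difference between the separate, relaxed molecules of the two sides: what the product side has, less what the reactant side has; the geometries, the harmonic frequencies and the energies all come from one level, B3LYP-D3(BJ)/def2-SVP in the gas phase. This step's reaction energy is -20.2 kcal/mol in electronic energy and -17.5 kcal/mol with zero-point energy: a correction of +2.7 kcal/mol. Joining two molecules into one turns part of their free motion into vibrations; each vibration holds zero-point energy even at absolute zero, and the product side carries more of that energy: the surplus is the correction. Class aside, over 30,156 computed steps in which two molecules become one, none larger than 28 non-hydrogen atoms, the median correction is +4.5 kcal/mol, four in five from +3.4 kcal/mol to +5.6 kcal/mol; where no class is known, the rule by the count of molecules serves: add 4.5 kcal/mol to the electronic reaction energy and keep a margin of 1.1 kcal/mol. That count is mostly of cycloadditions, though, and a whole class of any kind can lie outside its margin. Counting this class alone, 87 steps give a median correction of +2.7 kcal/mol, four in five between +2.4 kcal/mol and +3.0 kcal/mol; this step lies inside that range. With the class known, add 2.7 kcal/mol to a further step's electronic reaction energy to get the one with zero-point energy, with a margin of 0.3 kcal/mol (how far that range reaches from its median: at least four in five of the counted steps stay within that margin); it is the correction's spread that the margin measures: how accurate the reaction energy is at this level is another matter. For this step the estimate by the count of molecules is -15.7 kcal/mol, the computed value -17.5 kcal/mol: 1.8 kcal/mol away, outside the count's margin of 1.1 kcal/mol. The class's rule on this step: -20.2 kcal/mol plus 2.7 kcal/mol gives -17.5 kcal/mol, which is the computed value to the tenth; on this step the class's rule is the closer of the two.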